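Let us put the two reactants on the board and read them before anything else. The ring compound `CC1=[C:6]([CH3:8])[CH2:1]O1` is a four-membered ring holding one oxygen. C1 is the ring methylene, bonded to that oxygen on one side and to C6 on the other. C6 is one end of the ring double bond and carries the methyl group C8, from which H8 comes. The other end of the double bond bears a second methyl group and the ring oxygen. The partner `[NH:3]=[CH2:9]` is an imine made of the methylene C9 and the nitrogen N3.

In the product `CC(O[CH2:1][CH2:9][NH2:3])=[C:6]=[CH2:8]` the ring is gone. What has to change? C1-C9 forms and N3-H8 forms. C1-C6 breaks and C8-H8 breaks. C8-C6 rises to a double bond, so C6 becomes the middle carbon of an allene, and C9-N3 drops to a single bond. The six reacting atoms C1, C9, N3, H8, C8 and C6 close a ring of six at the saddle point.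

What would one expect from the drawings alone? The forecaster reasoned that opening the small ring and trading the two old bonds for two new ones should help the step. It thought that the need to build an allene would count against it, and that the oxygen on C1 would make C1 a poor partner for C9 while the ring bond is largely intact. The forecaster concluded that the barrier should be considerable without being extreme. On the geometry, the forecaster pictured H8 roughly evenly placed between C8 and N3, with C1 and C9 still at a long separation. It reasoned that breaking the ring bond and stretching the methyl bond to H8 would be what puts electron density on C1, so the new carbon-carbon bond should be the less advanced of the two.

Now the saddle point itself, where the calculation gives C1-C9 at 2.41 Å and N3-H8 at 1.16 Å and C1-C6 at 2.07 Å and C8-H8 at 1.53 Å at the transition state. H8 thus lies nearer to N3 than in the roughly even placement the forecaster pictured. On the forming carbon-carbon bond: the forecast of 2.20 Å for C1-C9 is 0.21 Å shorter than the calculated value. On the breaking bond to hydrogen: the forecast of 1.35 Å for C8-H8 is 0.18 Å shorter than the calculated value.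

How far has each bond come? A word on terms: by bond order is meant the Wiberg bond order in the IAO basis, by charge the IAO charge, at B3LYP-D3(BJ)/def2-SVP on the data set's geometries. On the hydrogen side of the ring, C8-H8 stands at 70% of its change in bond order at the transition state, and N3-H8 stands at 65% of its change in bond order. On the carbon side, C1-C6 stands at 51% of its change in bond order, and C1-C9 stands at 31% of its change in bond order. On these two changing bonds: the blind forecast that C8-H8 would be further along than C1-C9 at the transition state holds: at the transition state, C1-C9 is less advanced than C8-H8. For the ring bond against the new one, at the transition state, C1-C6 is further along than C1-C9. The two bonds that only change order show a bond order of 1.44 for C8-C6 at the transition state and a bond order of 1.52 for C9-N3. As a whole, on average the four forming and breaking bonds stand at 54% of their change in bond order, and the saddle point is central. The calculation also gives a synchronicity of 0.84 at the transition state.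

Where does the charge sit around the moving hydrogen? The calculation puts -0.44 e on C8 at the transition state, 0.24 e on H8 and -0.39 e on N3.

Only now do we ask how high the saddle point lies. Our convention: barriers are counted from the separate reactants, each as the data set optimised it on its own; unless something else is named they are given in electronic energy, in the gas phase, at B3LYP-D3/TZVP. Bond orders and charges are ours, at B3LYP-D3(BJ)/def2-SVP on the geometries of the RGD1 data set; the energies are that set's own, at B3LYP-D3/TZVP; the set assigned the saddle point to this reaction with a trained classifier, and it reports no path followed from it at a DFT level. The calculation gives a 69.7 kcal/mol barrier in electronic energy at B3LYP-D3/TZVP in the gas phase (above the separate reactants, each as the data set optimised it on its own). On the height: the blind forecast of 38.0 kcal/mol for the barrier in electronic energy at B3LYP-D3/TZVP in the gas phase (above the separate reactants, each as the data set optimised it on its own) lies 31.7 kcal/mol under the calculated value. Between the two sides the calculation gives a -14.3 kcal/mol reaction energy in electronic energy at B3LYP-D3/TZVP in the gas phase (between the molecules of the two sides, each as the data set optimised it on its own). For the way back it gives an 84.0 kcal/mol reverse barrier in electronic energy at B3LYP-D3/TZVP in the gas phase (above the product as the data set optimised it on its own).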